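Which groups sit on or next to the reacting atoms of `COC(=O)[C@:5]12[C@@H](Cl)[C@H](C)[C@H:9]([CH:6]=[CH:2]1)[O:1][C:4]2=O>>COC(=O)[C:5]1=[CH:2][CH:6]=[CH:9][C@@H](C)[C@@H]1Cl.O=[C:4]=[O:1]`? C5 carries the methyl ester group and is bonded to a carbon bearing chlorine and one hydrogen. That carbon is joined to a carbon bearing a methyl group and one hydrogen, and this second carbon is bonded to C9. C9, C2 and C6 each carry one hydrogen, and C4 carries a carbonyl oxygen besides O1. The step drawn here, read from left to right, is a retro-Diels-Alder loss of carbon dioxide from the bicyclic adduct of a 2-pyrone and an alkene.

What is the molecule on the left? Its frame has C5 and C9 as bridgeheads, linked by three bridges of two atoms each: C2 and C6, joined by a double bond; C4 and O1; and the carbons bearing chlorine and methyl. Any two of these bridges, with C5 and C9, make up a six-membered ring.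

What stands on the right? There are two molecules. One is a cyclohexadiene, a six-membered ring of carbon atoms made up of C5, C2, C6, C9 and the carbons bearing chlorine and methyl. The other is carbon dioxide, made up of C4, O1 and the carbonyl oxygen.

Which bonds are gone, and which are new? C5-C4 breaks and C9-O1 breaks. No two atoms that are apart on the left are bonded on the right. The new double bonds lie between atoms already joined. C5-C2 rises to a double bond, and C6-C9 rises to a double bond. C2-C6 drops to a single bond. O1-C4 rises to a double bond, and C4 ends up with a double bond to each of its two oxygens.

The two levels differ in how the energy is computed, not in the structures: the geometries are those of B3LYP-D3(BJ)/def2-SVP; a reaction energy is the difference between the separate, relaxed molecules of the two sides; the comparison is of electronic energies in the gas phase.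

For this step the calculation gives a reaction energy of -14.0 kcal/mol at B3LYP-D3(BJ)/def2-SVP and of -11.4 kcal/mol at ωB97M-V/def2-TZVP, a shift of +2.6 kcal/mol.

For this class (384 counted steps), shifts run from +0.7 kcal/mol to +2.7 kcal/mol in eight cases of ten, with a median of +1.5 kcal/mol; this step, one of those counted, lies inside that span.

With a further step of this class in hand, the class's rule gives that step's reaction energy at ωB97M-V/def2-TZVP as the one at B3LYP-D3(BJ)/def2-SVP plus 1.5 kcal/mol, usually to within 1.2 kcal/mol, that span's farthest reach from its median; the margin tells how well the one level can stand in for the other in this class, not how accurate either is.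

Worked on this step, -14.0 kcal/mol plus 1.5 kcal/mol makes -12.5 kcal/mol; the value computed at ωB97M-V/def2-TZVP is -11.4 kcal/mol; the difference, 1.1 kcal/mol, is inside the margin.

How often such an estimate holds was counted on some computed cases of the class; for further cases it may hold less often.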